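As drawn, the dipole `[O-:3][N+:7]#[C:6]Cl` carries a chlorine on C6, which is triply bonded to N7, and N7 bears the formally negative oxygen O3. In the alkene `[CH2:4]=[C:2](COC)C(=O)OC` the atom C4 is an unsubstituted methylene end, whereas C2 holds both a methyl ester group and a methoxymethyl group. The product `COC[C@:2]1(C(=O)OC)[CH2:4][C:6](Cl)=[N:7][O:3]1` contains a five-membered ring. Two bonds form, C6-C4 and O3-C2, and C2 becomes a quaternary carbon bound to the ring oxygen.

From these structures the forecaster reasoned that the ester would make C4 the better partner for the dipole carbon. It reasoned that the chlorine on C6 should help the developing partial charges somewhat. The forecaster thought that the two groups on C2 would get in the way of the incoming oxygen, and that this cost should cancel part of the ester's benefit. The forecaster concluded that the trade of two pi bonds for two sigma bonds should release much energy, and that the ring substituents would take away only a small part of it.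

A convention is needed to quote any energy: unless something else is named, an energy here is an electronic energy at ωB97M-V/def2-TZVP on geometries from B3LYP-D3(BJ)/def2-SVP in the gas phase, and a barrier is counted from the separated molecules. For this saddle point, whose reacting atoms form a ring of five atoms, the calculation gives a 7.0 kcal/mol barrier in electronic energy above the separated molecules at ωB97M-V/def2-TZVP//B3LYP-D3(BJ)/def2-SVP in the gas phase. On the barrier, the blind forecast of 13.0 kcal/mol for the barrier in electronic energy above the separated molecules at ωB97M-V/def2-TZVP//B3LYP-D3(BJ)/def2-SVP in the gas phase came out 6.0 kcal/mol too high. The overall change is a reaction energy of -60.3 kcal/mol in electronic energy between the separate, relaxed molecules of the two sides at ωB97M-V/def2-TZVP//B3LYP-D3(BJ)/def2-SVP in the gas phase. The blind forecast of -44.0 kcal/mol for the reaction energy in electronic energy between the separate, relaxed molecules of the two sides at ωB97M-V/def2-TZVP//B3LYP-D3(BJ)/def2-SVP in the gas phase came out 16.3 kcal/mol too high.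

The starting point of the count comes next. The two partners can also be taken as a complex, and from that zero the same saddle point shows an 11.7 kcal/mol barrier in electronic energy above the complex of the two partners at ωB97M-V/def2-TZVP//B3LYP-D3(BJ)/def2-SVP in the gas phase. At the level of the geometries themselves, counted from the complex of the two partners the barrier in electronic energy at B3LYP-D3(BJ)/def2-SVP in the gas phase is 7.0 kcal/mol higher than counted from the separated molecules. One caution: in a basis of this size each partner borrows the other's basis functions once the two are close, which lowers the complex and the transition state by a few kcal/mol against the separated molecules (basis-set superposition).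

Then the level of theory: with the saddle point and the minima on both sides kept as optimised at B3LYP-D3(BJ)/def2-SVP, the barrier in electronic energy above the separated molecules in the gas phase comes to 2.2 kcal/mol at B3LYP-D3(BJ)/def2-SVP, 7.0 kcal/mol at M06-2X/6-311+G(d,p), 5.8 kcal/mol at M06-2X/6-31G(d), 5.6 kcal/mol at PBE0-D3(BJ)/def2-TZVP and 7.0 kcal/mol at ωB97M-V/def2-TZVP. Against the geometry's own level the shifts can be quoted one by one. In electronic energy in the gas phase, the change from B3LYP-D3(BJ)/def2-SVP to M06-2X/6-311+G(d,p)//B3LYP-D3(BJ)/def2-SVP raises the barrier, counted from the separated molecules, by 4.8 kcal/mol. In electronic energy in the gas phase, the change from B3LYP-D3(BJ)/def2-SVP to M06-2X/6-31G(d)//B3LYP-D3(BJ)/def2-SVP raises the barrier, counted from the separated molecules, by 3.7 kcal/mol. In electronic energy in the gas phase, the change from B3LYP-D3(BJ)/def2-SVP to PBE0-D3(BJ)/def2-TZVP//B3LYP-D3(BJ)/def2-SVP raises the barrier, counted from the separated molecules, by 3.4 kcal/mol.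

The medium is the remaining variable treated for this case. Going from the gas phase to a conductor-like polarizable continuum model of toluene at B3LYP-D3(BJ)/def2-SVP, in electronic energy, moves the barrier, counted from the separated molecules, by 0.5 kcal/mol, which counts as about the same. Going from the gas phase to the SMD (solvation model based on density) continuum model of toluene at B3LYP-D3(BJ)/def2-SVP, in electronic energy, moves the barrier, counted from the separated molecules, by 0.3 kcal/mol, which counts as about the same. For the other solvent, going from the gas phase to a conductor-like polarizable continuum model of acetonitrile at B3LYP-D3(BJ)/def2-SVP, in electronic energy, moves the barrier, counted from the separated molecules, by 0.9 kcal/mol, which counts as about the same. Going from the gas phase to the SMD (solvation model based on density) continuum model of acetonitrile at B3LYP-D3(BJ)/def2-SVP, in electronic energy, moves the barrier, counted from the separated molecules, by 0.0 kcal/mol, which counts as about the same.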